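`C[C:2](=O)[CH2:9][NH:4][N:7](C)[OH:3]`

Start with the ring of reacting atoms at the saddle point: C2, C9, N4, N7 and O3, five atoms in a loop. You can trace four of its links in the reactant `C[C:2](=O)[CH2:9][NH:4][N:7](C)[OH:3]`. C2 is the carbonyl carbon of the acetyl group, and it is bonded to the methylene carbon C9. C9 is bonded to N4, N4 to N7, and N7 carries a methyl group and the hydroxyl oxygen O3. What is missing to close the loop? A link between O3 and C2.

Now look at what comes out: `C/[N:7]=[NH+:4]\[CH2-:9]` and `C[C:2](=O)[OH:3]`. In acetic acid the hydroxyl oxygen sits on the carbonyl carbon, so C2-O3 forms. The acetyl group has left the methylene carbon, so C9-C2 breaks. The oxygen has left its nitrogen, so N7-O3 breaks. The other fragment keeps C9, N4 and N7 in a chain, drawn with a negative formal charge on C9 and a positive one on N4. One molecule goes in, two come out, and every bond that forms or breaks lies in that loop.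

How high is the saddle point of this step? And how does the number move when you keep the geometries and change the level? You need a convention before any number: energies are given in electronic energy at B3LYP-D3(BJ)/def2-SVP in the gas phase, unless something else is named, and a barrier is counted from the minimum at the reactant end of the path.

For the climb, the optimised structures yield a barrier in electronic energy above the minimum at the reactant end of the path at B3LYP-D3(BJ)/def2-SVP in the gas phase that comes to 27.5 kcal/mol. Between the two ends of the path, the same calculation gives a reaction energy of -38.7 kcal/mol in electronic energy between the minima at the two ends of the path at B3LYP-D3(BJ)/def2-SVP in the gas phase.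

What happens when you take the dispersion term away? You then find a barrier in electronic energy above the minimum at the reactant end of the path at B3LYP/def2-SVP//B3LYP-D3(BJ)/def2-SVP in the gas phase that comes to 28.3 kcal/mol. As for the difference, at B3LYP-D3(BJ)/def2-SVP, in electronic energy, the D3(BJ) dispersion term moves the barrier, counted from the minimum at the reactant end of the path, by 0.8 kcal/mol, which counts as about the same. For the two ends you get a reaction energy of -40.6 kcal/mol in electronic energy between the minima at the two ends of the path at B3LYP/def2-SVP//B3LYP-D3(BJ)/def2-SVP in the gas phase.

Next in line is a level with another name and another basis set. Here the single points return a barrier in electronic energy above the minimum at the reactant end of the path at M06-2X/def2-TZVP//B3LYP-D3(BJ)/def2-SVP in the gas phase that comes to 34.2 kcal/mol. Set against the starting level, going from B3LYP-D3(BJ)/def2-SVP to M06-2X/def2-TZVP//B3LYP-D3(BJ)/def2-SVP, in electronic energy in the gas phase, raises the barrier, counted from the minimum at the reactant end of the path, by 6.7 kcal/mol. The products come out with a reaction energy of -30.9 kcal/mol in electronic energy between the minima at the two ends of the path at M06-2X/def2-TZVP//B3LYP-D3(BJ)/def2-SVP in the gas phase.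

One level remains. What does it say about the climb? It delivers a barrier in electronic energy above the minimum at the reactant end of the path at ωB97M-V/def2-TZVP//B3LYP-D3(BJ)/def2-SVP in the gas phase that comes to 31.9 kcal/mol. For the two ends it has a reaction energy of -29.0 kcal/mol in electronic energy between the minima at the two ends of the path at ωB97M-V/def2-TZVP//B3LYP-D3(BJ)/def2-SVP in the gas phase. And for the barrier, going from B3LYP-D3(BJ)/def2-SVP to ωB97M-V/def2-TZVP//B3LYP-D3(BJ)/def2-SVP, in electronic energy in the gas phase, raises the barrier, counted from the minimum at the reactant end of the path, by 4.4 kcal/mol.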